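Question: which bonds change in the step `C/[CH:2]=[CH:8]/CCC/[CH:7]=[C:9](\C(F)(F)F)[CH:3]=[CH2:6]>>C[C@@H:2]1[CH2:6][CH:3]=[C:9](C(F)(F)F)[C@H:7]2CCC[C@H:8]21`, and what stands on each of its two sides?

The step drawn here, read from left to right, is an intramolecular Diels-Alder reaction.

Answer: the trifluoromethyl group sits on C9, an inner carbon of the diene that runs from C6 through C3 and C9 to C7. C6 is a methylene end. The reactant is one open-chain molecule with three carbon-carbon double bonds, two of them in that diene. The remaining one, C2-C8, carries a methyl group on C2, and a chain of three methylene groups links C8 to C7. The product is also one molecule, a bicycle of a six-membered ring and a five-membered ring. The six-membered ring holds C2, C6, C3, C9, C7 and C8, and the five-membered ring holds C7, C8 and the three methylene carbons of the chain. Two bonds are new on the product side: C6-C2 forms between the methylene end and the methyl-bearing carbon, and C7-C8 forms as the bond shared by the two rings. C6-C3, C9-C7 and C2-C8 each drop to a single bond, and C3-C9 rises to a double bond. In the product as drawn, C2, C7 and C8 are stereocentres.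

The two reaction energies told here are taken between the reactant and the product, each at its lowest located minimum, as the product side's energy less the reactant side's; the level is B3LYP-D3(BJ)/def2-SVP in the gas phase, for geometries and harmonic frequencies too; the class is one in which one molecule becomes another. This step's reaction energy: -39.0 kcal/mol in electronic energy, -34.9 kcal/mol with zero-point energy; the correction is +4.1 kcal/mol. The correction is a change in zero-point energy, the energy that every vibration keeps even at absolute zero: as many molecules leave as entered, and what changes is how stiff the vibrations are. Taking every class together, over 14,077 computed steps in which one molecule becomes another, none larger than 26 non-hydrogen atoms, the median of the corrections is 0.0 kcal/mol and four in five fall between -0.9 kcal/mol and +1.8 kcal/mol; for any such step of a class not counted here the electronic reaction energy stands as the estimate; margin 1.8 kcal/mol. Set apart as this class, 360 counted steps show a median correction of +4.1 kcal/mol, with +3.6 kcal/mol to +4.6 kcal/mol for four in five; this step's own correction lies inside that range. The reaction energy with zero-point energy of a further step of this class is estimated by its electronic reaction energy plus 4.1 kcal/mol, the margin being 0.5 kcal/mol (how far that range reaches from its median); the two margins come from how far the corrections scatter; the error of the level itself is in neither. Here the rule by the count of molecules leaves -39.0 kcal/mol as it stands, and the calculation gives -34.9 kcal/mol: a gap of 4.1 kcal/mol, outside that rule's margin of 1.8 kcal/mol. With the class's median, -39.0 kcal/mol plus 4.1 kcal/mol, the estimate for this step, -34.9 kcal/mol, meets the computed value to the tenth; the nearer estimate is the class's.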